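What does this bicycle do when it gives up carbon dioxide, and how high is the barrier to that?

Start with the drawing and the groups that sit on and next to the reacting atoms: `O=[N+]([O-])c1ccc([C:2]2=[CH:11][C@@H:9]3[C:5](C(F)(F)F)=[CH:6][C@H:10]2[C:1](=O)[O:4]3)cc1>>O=[C:1]=[O:4].O=[N+]([O-])c1ccc(-[c:2]2[cH:10][cH:6][c:5](C(F)(F)F)[cH:9][cH:11]2)cc1`. As drawn, from left to right, this step is a retro-Diels-Alder loss of carbon dioxide from the bicyclic adduct of a 2-pyrone and an alkyne.

The reactant is built on a six-membered carbon ring of C2, C11, C9, C5, C6 and C10, which holds two double bonds, C2-C11 and C6-C5. C9 and C10 are the bridgeheads, and each bears one hydrogen. An ester bridge spans them: C10 holds the carbonyl carbon C1, and C9 holds the oxygen O4, which is joined to C1. Next to C10 stands C2, which bears the nitrophenyl group, with its nitro group para on that phenyl ring. Next to C9 stands C5, which bears the trifluoromethyl group. C6 and C11 each bear one hydrogen.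

Two bonds break, and both belong to the bridge: C10-C1 on the carbon side and C9-O4 on the oxygen side. The bridge becomes carbon dioxide, in which O4-C1 rises to a double bond. What is new in the other product is a benzene ring on the six carbons: C10-C6, C10-C2, C5-C9 and C9-C11, single as drawn in the reactant, gain double-bond character. The nitrophenyl group on C2 and the trifluoromethyl group on C5 now stand para to each other.

In this class one molecule passes through the saddle point; its barriers here are measured from the reactant at its lowest located minimum, at B3LYP-D3(BJ)/def2-SVP, gas phase, on that level's own geometries and harmonic frequencies. The energy that vibrations keep at absolute zero, the zero-point energy, differs between starting point and saddle point: that difference is added to the electronic barrier. This step's barrier: 14.4 kcal/mol in electronic energy, 12.6 kcal/mol with zero-point energy; the correction is -1.8 kcal/mol. Four in five of 356 counted steps of the class show a correction from -1.9 kcal/mol to -1.5 kcal/mol, median -1.7 kcal/mol; this step's correction lies inside that range. With 1.7 kcal/mol taken off, the electronic barrier met the barrier with zero-point energy within 0.2 kcal/mol in at least four of five counted steps; the same serves for a further step of the class. Here: 12.7 kcal/mol with the median correction, 12.6 kcal/mol by the calculation: 0.1 kcal/mol apart, inside the margin.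

How often such an estimate holds was counted on some computed cases of the class; for further cases it may hold less often.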